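I begin at the reactant end of the path, with every bond as drawn on the left of this step: `FC(F)/[CH:6]=[CH:2]/[CH2:7][Si:4](F)(F)F>>FC(F)[C@H:6]([CH:2]=[CH2:7])[Si:4](F)(F)F`. I take the left side. The chain runs from the difluoromethyl carbon through C6 and C2 to C7. C6 is double-bonded to C2. C2 has a single bond to C7. C7 is a methylene carbon, and it holds Si4. Si4 carries three fluorines.

Now the right side. Si4 is bonded to C6, and its three fluorines are still there. C6 carries four different groups: a hydrogen, the difluoromethyl group, Si4 and C2. C2 is double-bonded to C7, and C7 is a methylene end. So silicon has moved along the three-carbon unit, from one end of it to the other. The difluoromethyl group is the same on both sides.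

The step drawn here, read from left to right, is a 1,3-silyl shift of an allylsilane.

I write down the changes and commit to them. At silicon, Si4-C6 forms and Si4-C7 breaks. In the carbon chain, C7-C2 rises to a double bond and C2-C6 drops to a single bond.

I fix my terms now: unless something else is named, barriers are counted from the minimum at the reactant end of the path and given in electronic energy, in the gas phase, at B3LYP-D3(BJ)/def2-SVP. Bond orders are Wiberg bond orders in the IAO basis. Three things stay open for me: where the transition state lies, how high it stands, and how far the bonds have changed there. I walk the path from the left side of the drawing. The atoms to watch are Si4, C6 and C7.

Once 1% of the stretch of the path in which the bonds change lies behind, the electronic energy at B3LYP-D3(BJ)/def2-SVP in the gas phase has come to 23.9 kcal/mol above the minimum at the reactant end of the path; Si4-C6 measures 2.72 Å (bond order 0.06), Si4-C7 measures 1.87 Å (0.78).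

Where does the transition state lie? The transition state comes at 52% of the stretch of the path in which the bonds change.

How high does it stand? The calculation gives a 45.3 kcal/mol barrier at B3LYP-D3(BJ)/def2-SVP in the gas phase, in electronic energy, above the minimum at the reactant end of the path. Beside it stands a 45.7 kcal/mol barrier at ωB97M-V/def2-TZVP//B3LYP-D3(BJ)/def2-SVP in the gas phase, in electronic energy, above the minimum at the reactant end of the path. The path has a single stage.

How far have the bond orders moved at the transition state? At the transition state the two forming and breaking bonds stand, on average, at 49% of their change in bond order; under 40% counts as early and over 60% as late, so it is central; the per cent of the stretch measures something else, the place on the way.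

Now I go to the top of the path and read Si4-C6 and Si4-C7 there. Once 52% of the stretch of the path in which the bonds change lies behind, the electronic energy at B3LYP-D3(BJ)/def2-SVP in the gas phase has come to 45.3 kcal/mol above the minimum at the reactant end of the path; Si4-C6 measures 2.18 Å (bond order 0.34), Si4-C7 measures 2.15 Å (0.36).

The path goes on beyond the point at 52% of that stretch: the energy there is still 43.7 kcal/mol above the minimum at the product end of the path. Next comes a reaction energy of 1.6 kcal/mol at B3LYP-D3(BJ)/def2-SVP in the gas phase, in electronic energy, between the minima at the two ends of the path.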